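Let us put the step on the board: `N1(CCCOc2ccc3CC[C@H](c3c2)NC[C:4]#[CH:1])CCCCC1.c1(ccc(cc1)C[N:3]=[N+:5]=[N-:7])F>>C(CCOc1ccc2CC[C@H](c2c1)NC[c:4]1[cH:1][n:7][n:5][n:3]1Cc1ccc(cc1)F)N1CCCCC1`. We begin with what sits on the reacting atoms. In the substrate, C1 is the terminal alkyne carbon and carries a hydrogen. C4, the other alkyne carbon, carries a methylene group joined to a secondary amine nitrogen. That nitrogen is bonded to a stereogenic carbon of a five-membered ring fused to a benzene ring, and the benzene ring bears an oxygen-linked three-carbon chain ending in a piperidine. In the fluorobenzyl azide, N3 carries the benzylic methylene group, N5 is the central azide nitrogen with a formal positive charge, and N7 is the terminal nitrogen with a formal negative charge and no substituent.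

This is a cycloaddition of an azide to a terminal alkyne that gives the 1,5-triazole.

Now we compare the two sides of the drawing. C1-N7 forms and C4-N3 forms. The product holds a new five-membered ring, a triazole. On that ring, N3 and C4 are neighbours, each with its substituent, and C1 keeps its hydrogen.

This leaves us several open questions. How long are the new bonds at the transition state? What bond orders do they have there, and what has become of the bonds within the alkyne and the azide? Which partner gives up charge? How large is the barrier, and where does the step finish? Both geometries and energies were obtained with a neural network potential, OrbMol v2. The potential aims to copy ωB97M-V/def2-TZVPD. Geometries and energies both include a correction from a small network trained on similar steps at the potential's target DFT level.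

We take the geometry of the saddle point. It shows lengths of 2.12 Å for C1-N7 and 2.15 Å for C4-N3 at the saddle point. For comparison, we set down C1-N7 measuring 1.36 Å at the product end of the path and C4-N3 measuring 1.36 Å at the product end.

Now for the bonds themselves, Wiberg bond orders and charges are from GFN2-xTB. The new bonds stand at C1-N7 with a bond order of 0.29 at the saddle point and C4-N3 with a bond order of 0.24. At the alkyne we find C1-C4 with a bond order of 2.59. In the azide unit the computation finds N3-N5 with a bond order of 1.49 beside N5-N7 with a bond order of 2.04.

Which way does charge go between the partners? The substrate has given up electron density at the saddle point, and the fluorobenzyl azide has taken up electron density at the saddle point.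

We turn to the energies. The scale is gas-phase electronic energy, from the complex of both partners.

How high is the saddle point, then? For this step the calculation yields a 22.9 kcal/mol barrier. Only one starting arrangement and conformer of the partners was followed.

And where does the step finish? Our last entry on the board is a -71.1 kcal/mol reaction energy from the first minimum to the last.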